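A: We start at the reactant end of the path, with every bond as drawn on the left: `CC(=O)OCc1cc[n:4][c:2]([N:3]=[N+:5]=[N-:7])c1>>CC(=O)OCc1cc[n:4]2[c:2](c1)[n:3][n:5][n:7]2`

A: As drawn, from left to right, this step is an azide-tetrazole ring closure.

B: Take me through the left side.

A: It has a six-membered ring with one nitrogen, N4. The neighbouring ring atom C2 carries an azide chain, with the atoms in the order N3, N5, N7. A plus sign is drawn on N5 and a minus sign on N7. Another ring carbon carries a methylene group with the ester group on it, and none of those atoms has a label.

B: And the right side?

A: The six-membered ring now shares an edge with a five-membered ring.

B: Which atoms make up the new ring?

A: N4, C2, N3, N5 and N7. N7 stood at the free end of the chain on the left, and on the right it is bonded to N4. So N4-N7 forms, a new bond. C2-N3 and N5-N7 also belong to the change. No bond is drawn as breaking, and N3 stays on C2 on both sides.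

B: Does the ester group take part?

A: As drawn, its bonds are the same on both sides.

B: Then here are the open questions. How high is the barrier? Where on the path does the transition state lie? In how many stages do the bonds change? And how do the two ends of the path compare in energy?

A: We need two conventions for those. What follows is electronic energy at B3LYP-D3(BJ)/def2-SVP in the gas phase wherever nothing else is named, with each barrier counted from the minimum at the reactant end of the path. Also, the bond orders are of Wiberg's kind, in the IAO basis.

B: Take the stretch in which the bonds change. What is there to look at in the molecule?

A: Watch the gap between N4 and N7, the two atoms of the new bond, and the bond order between them. In the calculation, at 1% of the stretch of the path in which the bonds change the electronic energy at B3LYP-D3(BJ)/def2-SVP in the gas phase is 13.8 kcal/mol above the minimum at the reactant end of the path, with N4-N7 at 2.46 Å (bond order 0.09).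

B: How high is the top of the climb?

A: The climb comes out as a 20.5 kcal/mol barrier in electronic energy above the minimum at the reactant end of the path at B3LYP-D3(BJ)/def2-SVP in the gas phase, with a 20.0 kcal/mol barrier in electronic energy above the minimum at the reactant end of the path at ωB97M-V/def2-TZVP//B3LYP-D3(BJ)/def2-SVP in the gas phase beside it.

B: Where does that top stand in the stretch?

A: The transition state lies at 48% of the stretch of the path in which the bonds change. Judged by how far the bond changes have come, the transition state is early.

B: And how many stages are there?

A: Along the path the bonds change in one stage.

B: Where along the stretch does the new bond reach the middle of its change?

A: N4-N7 reaches half of its change at 60% of the stretch of the path in which the bonds change.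

B: Now go to the molecule right behind the top. What do the same two atoms show there?

A: The pair to watch is again N4 and N7, and here at 49% of the stretch of the path in which the bonds change the electronic energy at B3LYP-D3(BJ)/def2-SVP in the gas phase is 20.5 kcal/mol above the minimum at the reactant end of the path, with N4-N7 at 1.97 Å (bond order 0.46). At 49% of that stretch the path is not yet at its end: the energy there lies 19.2 kcal/mol above the minimum at the product end of the path. The calculation gives a reaction energy of 1.3 kcal/mol in electronic energy between the minima at the two ends of the path at B3LYP-D3(BJ)/def2-SVP in the gas phase. This step's reaction energy is better taken from ωB97M-V/def2-TZVP, which on the same geometries gives -4.3 kcal/mol. In electronic energy the step is therefore downhill, not uphill.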